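I start with the drawing. The diene is `[CH2:5]=[CH:3][CH:1]=[CH2:8]`, and its two ends are the methylene carbons C5 and C8. Both ends carry only hydrogens. C3 and C1 are its inner carbons. The partner is `CO/[CH:7]=[CH:2]/C#N`, a trans alkene with two different carbons. C7 carries the methoxy group through its oxygen. C2 carries the cyano group. Each alkene carbon therefore bears one group and one hydrogen.

Which bonds must change? I pair the ends with the alkene carbons. The whole step reads `[CH2:5]=[CH:3][CH:1]=[CH2:8].CO/[CH:7]=[CH:2]/C#N>>CO[C@@H:7]1[CH2:5][CH:3]=[CH:1][CH2:8][C@H:2]1C#N`. C5-C7 forms. C8-C2 forms. C3-C1 rises to a double bond. C5-C3 drops to a single bond. C1-C8 drops to a single bond, and so does C7-C2. The two new bonds are different as drawn. C5-C7 joins a methylene end to the carbon with the oxygen. C8-C2 joins the other methylene end to the carbon with the cyano group.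

I trace the ring in `CO[C@@H:7]1[CH2:5][CH:3]=[CH:1][CH2:8][C@H:2]1C#N`: C7, C5, C3, C1, C8, C2, and back to C7. That makes six ring atoms, four from the diene and two from the alkene. The one double bond left in the ring lies between C3 and C1. The methoxy group and the cyano group stay outside the ring, on neighbouring carbons.

So where is the fork? Both paths make the same bonds and reach the same product. They differ by name: one is endo, the other exo. In each, the reacting atoms form a ring of six atoms at the transition state.

What would one expect from the structures alone? The forecaster reasoned that the endo path would place the cyano group beneath the diene. It reasoned that the exo path would place the methoxy group there. The forecaster thought that the pi system of the cyano group would overlap favourably with the pi system growing in the diene. The forecaster argued that the cyano group would be compact enough to sit there at small cost. The forecaster expected that the methoxy group would offer no comparable overlap and would push against the hydrogens on C3 and C1. The forecaster expected that the endo path would have the lower barrier.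

On the energies, the level is ωB97M-V/def2-TZVP//B3LYP-D3(BJ)/def2-SVP in the gas phase and the energies are given in electronic energy, unless something else is named; a barrier is counted from the separated molecules. The blind forecast that the endo path would have the lower barrier does not hold: the barrier in electronic energy above the separated molecules at ωB97M-V/def2-TZVP//B3LYP-D3(BJ)/def2-SVP in the gas phase on the endo path, 27.3 kcal/mol, and that on the exo path, 26.5 kcal/mol, are about the same.

I take the gap next. The barrier in electronic energy above the separated molecules at ωB97M-V/def2-TZVP//B3LYP-D3(BJ)/def2-SVP in the gas phase of the exo path and that of the endo path lie 0.8 kcal/mol apart, which counts as about the same. Can I name one path? The exo path and the endo path lie too close to name a winner. I commit to that and move on.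

What about the product side? Both paths end in one and the same drawn structure. The reaction energy in electronic energy between the separate, relaxed molecules of the two sides at ωB97M-V/def2-TZVP//B3LYP-D3(BJ)/def2-SVP in the gas phase on the endo path, -40.9 kcal/mol, and that on the exo path, -40.9 kcal/mol, are about the same.

Now the transition states themselves. For the bonds and atoms, the bond orders are of Wiberg's kind, in the IAO basis and the charges are IAO charges, at B3LYP-D3(BJ)/def2-SVP. Where on the path do the two saddle points stand? The transition state is early in both paths. Do the reacting atoms tell the paths apart? The two paths are about the same in the mean share of their change in bond order that the two forming bonds have made, the charge on C5, the charge on C8, the charge on C7 and the charge on C2, all at the transition state.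

I still have the balance between the two forming bonds to check. I hold C5-C7 against C8-C2 in each path. The synchronicity at the endo transition state, 0.95, is larger than that at the exo transition state, 0.88. For the endo path I can name the bonds. C5-C7 and C8-C2 are about equally far along at the endo transition state.

One question is left. What do the two barriers come to at the geometry's own level? The barrier in electronic energy above the separated molecules at B3LYP-D3(BJ)/def2-SVP in the gas phase on the endo path, 21.5 kcal/mol, and that on the exo path, 20.7 kcal/mol, are about the same.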